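`[Rh+2:4]<-1<-2<-3<-4(<-[cH-]5[cH]4[cH]1[cH]3[cH]52)(<-[n:5]1c(OC)nc(NCc2ccc(cc2)OC)c(c1-c1[cH:1]cco1)NC=O)[O:6]C(=[O:2])C>>[Rh+2:4]<-1<-2<-3<-45(<-[n:5]6c(c(c(NCc7ccc(cc7)OC)nc6OC)NC=O)-c6occ[c:1]65)(<-[cH]5[cH]4[cH]3[cH]2[cH-]51)<-[O:6]=C(C)[OH:2]`

Start at the far end of the drawing: a benzene ring with a methoxy group opposite its methylene, and that methylene leads to an amine nitrogen on a pyrimidine. Walking round the pyrimidine from there, I pass the carbon with the formamide nitrogen, then the carbon carrying a furan, joined through the furan carbon beside its oxygen. Next comes N5, the ring nitrogen that reaches Rh4, then the carbon with the second methoxy group. Back on the furan, the carbon next to the link is C1, and it holds H1. That brings me to the metal. In the starting complex Rh4 bears cyclopentadienyl and acetate. Of the acetate, O6 sits on the metal and O2 is the free carbonyl oxygen. In kind, the step is a metalation of an aromatic carbon by rhodium, with the proton passed to a bound carboxylate. As drawn, Rh4-C1 and H1-O2 form, and C1-H1 breaks. The origin of the energies and geometries is a neural network potential named OrbMol v2. At the start C1 touches Rh4, though no bond is drawn. On the other side of the step, C1 and N5 hold the metal together as a chelate, and acetic acid stays on through O6.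

Now for what the drawing leaves open. How far has Rh4 come towards C1 by the top of the pass, and where is H1 by then? Before the step Rh4-C1 is 2.50 Å, at the transition state 2.20 Å, after the step 2.02 Å. C1-H1 is 1.08 Å before the step and 1.29 Å in the transition state. H1-O2 moves from 1.36 Å at the saddle point to 0.98 Å after the step. Does H1 travel in line between C1 and O2? The angle C1-H1-O2 is 168° at the transition state. What happens to the atoms already on the metal? Rh4-O6 stands at 2.07 Å at the saddle, against 2.03 Å before the step and 2.14 Å after the step. At the saddle point Rh4-N5 stands at 2.10 Å; it is 2.09 Å before the step and 2.11 Å after the step. And how wide is the grip of the metal around C1? The angle O6-Rh4-C1 measures 97° in the transition state. The angle N5-Rh4-C1 moves from 79° in the transition state to 78° after the step.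

Last question for my notes: what does the passage cost? OrbMol v2 imitates ωB97M-V/def2-TZVPD; a small network taught at this level on similar steps corrected the electronic energies. The electronic energies contain no zero-point energy, while a hydrogen moves in this step. The complex bears one positive charge in all, and no counterion was included. Barriers start from the starting minimum, as gas-phase electronic energy. The walk up meets a 7.8 kcal/mol barrier. The barrier is that of one initial conformer. The step ends 11.6 kcal/mol below its start. The product complex faces 19.4 kcal/mol for the reverse step. Opening the carboxylate chelate comes before this step and is not in the barrier. This is one step of the cycle, from a complex treated as formed.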